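`C/[CH:7]=[CH:9]/[CH:6](O)[OH:5]`

Three bonds have to break and one has to form in this step: C7-H7 breaks, C6-C9 breaks, O5-H5 breaks, and H5-H7 forms. The reactant is `C/[CH:7]=[CH:9]/[CH:6](O)[OH:5]`, a chain in which C6 carries two hydroxyl groups and is joined through C9 to the alkene carbon C7. When C6-C9 breaks, the molecule separates into a one-carbon piece and a three-carbon piece. In the same step C6-O5 rises to a double bond, which leaves `[O:5]=[CH:6]O`. The carbon-carbon double bond drawn between C9 and C7 is drawn as a triple bond in `[CH:9]#[C:7]C`. The two hydrogen atoms H7 and H5 depart as `[H][H]`. At the saddle point the reacting atoms form a ring of six atoms: H7, C7, C9, C6, O5 and H5.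

One molecule thus becomes three. How high is the barrier for such a fragmentation, what does the reaction energy come to, and by how much does each number depend on the level at which it is evaluated? A convention is needed for the energies: unless something else is named, an energy here is an electronic energy at B3LYP-D3(BJ)/def2-SVP in the gas phase, and a barrier is counted from the minimum at the reactant end of the path. The saddle point and the minima on both sides were optimised at this level, and every other level discussed here is a single point on those geometries.

For the geometry's own level the calculation finds an 85.9 kcal/mol barrier in electronic energy above the minimum at the reactant end of the path at B3LYP-D3(BJ)/def2-SVP in the gas phase. The accompanying energy balance is a 37.5 kcal/mol reaction energy in electronic energy between the minima at the two ends of the path at B3LYP-D3(BJ)/def2-SVP in the gas phase.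

The nearest level by name is taken next, and it yields an 86.8 kcal/mol barrier in electronic energy above the minimum at the reactant end of the path at B3LYP/def2-SVP//B3LYP-D3(BJ)/def2-SVP in the gas phase. As for the difference, in electronic energy in the gas phase, the change from B3LYP-D3(BJ)/def2-SVP to B3LYP/def2-SVP//B3LYP-D3(BJ)/def2-SVP moves the barrier, counted from the minimum at the reactant end of the path, by 0.9 kcal/mol, which counts as about the same. The computed balance is a 35.7 kcal/mol reaction energy in electronic energy between the minima at the two ends of the path at B3LYP/def2-SVP//B3LYP-D3(BJ)/def2-SVP in the gas phase.

Two further levels remain. One of them gives a 92.3 kcal/mol barrier in electronic energy above the minimum at the reactant end of the path at M06-2X/def2-TZVP//B3LYP-D3(BJ)/def2-SVP in the gas phase. Against the starting level, in electronic energy in the gas phase, the change from B3LYP-D3(BJ)/def2-SVP to M06-2X/def2-TZVP//B3LYP-D3(BJ)/def2-SVP raises the barrier, counted from the minimum at the reactant end of the path, by 6.4 kcal/mol. Between the end points it returns a 39.5 kcal/mol reaction energy in electronic energy between the minima at the two ends of the path at M06-2X/def2-TZVP//B3LYP-D3(BJ)/def2-SVP in the gas phase.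

The other places the saddle point at a 92.7 kcal/mol barrier in electronic energy above the minimum at the reactant end of the path at ωB97M-V/def2-TZVP//B3LYP-D3(BJ)/def2-SVP in the gas phase. Its end points are separated by a 39.5 kcal/mol reaction energy in electronic energy between the minima at the two ends of the path at ωB97M-V/def2-TZVP//B3LYP-D3(BJ)/def2-SVP in the gas phase. For the barrier, in electronic energy in the gas phase, the change from B3LYP-D3(BJ)/def2-SVP to ωB97M-V/def2-TZVP//B3LYP-D3(BJ)/def2-SVP raises the barrier, counted from the minimum at the reactant end of the path, by 6.8 kcal/mol.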